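Question: for the ring opening of `[CH2:5]=[C:6](C)[CH:9]1N[C:2]1(N)[CH2:8]N` to `CC(C)=CN/C(N)=C\N`, how does the computed barrier depend on the level at which the energy is evaluated?

Answer. The bonds come first. C5-H8 forms. C8-H8 breaks, and C2-C9 breaks as well. In the drawn structures C2-C8 rises to a double bond, C6-C9 rises to a double bond, and C5-C6 drops to a single bond. With labels the step is `C[C:6](=[CH2:5])[CH:9]1N[C:2]1(N)[CH2:8]N>>C[C:6]([CH3:5])=[CH:9]N/[C:2](N)=[CH:8]\N`.

Reading the reactant, C9 and C2 are two corners of a three-membered ring whose remaining corner is a nitrogen atom. C9 carries the isopropenyl group, in which C6 is doubly bonded to the methylene carbon C5. C2 carries an amino group and the aminomethyl carbon C8, and H8 is attached to C8. The hydrogen therefore travels from C8 to C5 while the ring carbon-carbon bond opens, and the nitrogen atom stays attached to both C9 and C2 in the open-chain product. At the saddle point the reacting atoms form a ring of six atoms: H8, C5, C6, C9, C2 and C8.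

The saddle point and the minima on either side of it were optimised at B3LYP-D3(BJ)/def2-SVP in the gas phase; every other level is a single point on those structures. As a convention, barriers are counted from the minimum at the reactant end of the path; unless something else is named they are given in electronic energy, in the gas phase, at B3LYP-D3(BJ)/def2-SVP.

What does the dispersion term contribute to the barrier? What does a change to each of the two triple-zeta levels do to it? How high is the barrier at each level?

On the dispersion term, at B3LYP-D3(BJ)/def2-SVP, in electronic energy, the D3(BJ) dispersion term lowers the barrier, counted from the minimum at the reactant end of the path, by 1.7 kcal/mol. As for the next level, going from B3LYP-D3(BJ)/def2-SVP to M06-2X/def2-TZVP//B3LYP-D3(BJ)/def2-SVP, in electronic energy in the gas phase, raises the barrier, counted from the minimum at the reactant end of the path, by 9.2 kcal/mol. For the remaining one, going from B3LYP-D3(BJ)/def2-SVP to ωB97M-V/def2-TZVP//B3LYP-D3(BJ)/def2-SVP, in electronic energy in the gas phase, raises the barrier, counted from the minimum at the reactant end of the path, by 9.5 kcal/mol.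

Now the barriers themselves, in the same order of levels: keeping the structures of the saddle point and of the minima on both sides as B3LYP-D3(BJ)/def2-SVP gave them, the barrier in electronic energy above the minimum at the reactant end of the path in the gas phase is 48.6 kcal/mol at B3LYP-D3(BJ)/def2-SVP, 50.3 kcal/mol at B3LYP/def2-SVP, 57.8 kcal/mol at M06-2X/def2-TZVP and 58.2 kcal/mol at ωB97M-V/def2-TZVP.

The reaction energies are taken separately. The geometry's own level yields a -23.6 kcal/mol reaction energy in electronic energy between the minima at the two ends of the path at B3LYP-D3(BJ)/def2-SVP in the gas phase. Leaving out the dispersion term, the calculation finds a -26.3 kcal/mol reaction energy in electronic energy between the minima at the two ends of the path at B3LYP/def2-SVP//B3LYP-D3(BJ)/def2-SVP in the gas phase. Next comes a -16.3 kcal/mol reaction energy in electronic energy between the minima at the two ends of the path at M06-2X/def2-TZVP//B3LYP-D3(BJ)/def2-SVP in the gas phase. The list closes with a -16.0 kcal/mol reaction energy in electronic energy between the minima at the two ends of the path at ωB97M-V/def2-TZVP//B3LYP-D3(BJ)/def2-SVP in the gas phase.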